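`COC(=O)[C:2]#[N+:8][S-:6].COC(=O)[C:7](SC)=[CH2:5]`

A methyl ester group sits directly on C2 of `COC(=O)[C:2]#[N+:8][S-:6]`. C2 is triple-bonded to N8, which bears a formal positive charge, and N8 in turn carries S6, a terminal sulfur with a formal negative charge. In `COC(=O)[C:7](SC)=[CH2:5]`, C7 bears two groups, a methyl ester group and a methylthio group, while its double-bond partner C5 is a methylene end with two hydrogens. The reaction as drawn is `COC(=O)[C:2]#[N+:8][S-:6].COC(=O)[C:7](SC)=[CH2:5]>>COC(=O)[C:2]1=[N:8][S:6][CH2:5][C@:7]1(SC)C(=O)OC`. As drawn, from left to right, this step is a 1,3-dipolar cycloaddition of a nitrile sulfide to an alkene.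

The atoms C2, N8 and S6 make up the three-atom unit of the dipole, and C7 and C5 are the two carbons of the alkene. Two bonds form in this step. The new bond C2-C7 joins the ester-bearing carbon of the nitrile sulfide to the alkene carbon that carries the ester and methylthio groups, and the new bond S6-C5 joins the terminal sulfur to the methylene end. C2-N8 drops from a triple to a double bond, and C7-C5 drops to a single bond. No bond breaks as drawn, and the nitrogen-sulfur bond is drawn single on both sides. The two ester groups and the methylthio group take part in no bond change.

The product `COC(=O)[C:2]1=[N:8][S:6][CH2:5][C@:7]1(SC)C(=O)OC` contains a new five-membered ring of three carbons, one nitrogen and one sulfur, and it carries no formal charges. C2 now bears its ester group, the double bond to N8 and the bond to C7. C7 is a quaternary stereocentre, drawn as one configuration, with its ester and methylthio groups beside C2 and C5. C5 is a ring methylene bonded to S6.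

Electronic energies in the gas phase, barriers from the complex of the two partners; both levels on geometries from B3LYP-D3(BJ)/def2-SVP. Counted from the separated molecules this step's barrier at B3LYP-D3(BJ)/def2-SVP is 1.1 kcal/mol: the two first bind to a complex 13.8 kcal/mol below them, and it is from that complex that the climb to the saddle point starts; so the barriers here count from it. The depth of the complex is no sharp number here: in a double-zeta basis close partners borrow each other's basis functions, and that lowers both the complex and the transition state by a few kcal/mol against the separated molecules. The barrier of this step: 14.9 kcal/mol at B3LYP-D3(BJ)/def2-SVP; 15.7 kcal/mol at ωB97M-V/def2-TZVP; the move, +0.8 kcal/mol. Over 667 steps of the class, computed alike, that change has a median of +2.8 kcal/mol; its middle eight tenths run from +1.7 kcal/mol to +4.0 kcal/mol: this step lies under the lower end of that span. Add the class's median to a barrier at B3LYP-D3(BJ)/def2-SVP: in eight of ten or more of these steps the sum lay within 1.2 kcal/mol of the barrier at ωB97M-V/def2-TZVP; on a next step of the class allow for as much. On this step itself 14.9 kcal/mol with the median added gives 17.7 kcal/mol, 2.0 kcal/mol from the 15.7 kcal/mol at ωB97M-V/def2-TZVP: outside that allowance; taken as it is, the barrier at B3LYP-D3(BJ)/def2-SVP misses that at ωB97M-V/def2-TZVP by 0.8 kcal/mol; this step is one of the 667 steps counted.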